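`N[C:8](=[O:7])[NH:1][CH2:5]O`

The single change sits on N1. In `N[C:8](=[O:7])[NH:1][CH2:5]O` that nitrogen carries a hydrogen; in `C[N:1]([CH2:5]O)[C:8](N)=[O:7]` it carries a methyl group, and every other atom is the same. N1 is one of the reacting atoms. The labelled reaction of the hydrogen member, `N[C:8](=[O:7])[NH:1][CH2:5]O>>[H]/[N:1]=[C:8](/N)[O:7][CH2:5]O`, shows what has to change: C5-N1 breaks, C5-O7 forms, and the hydroxymethyl carbon C5 is bonded to nitrogen in the reactant and to the carbonyl oxygen in the product. At the saddle point N1, C8, O7 and C5 form a ring of four atoms. The methyl member, `C[N:1]([C:8](N)=[O:7])[CH2:5]O>>C/[N:1]=[C:8](/N)[O:7][CH2:5]O`, has the same list of bonds.

What has to be known? How high is each barrier, and what does the group on N1 do to it? How far has the bond at N1 come at each saddle point, and how far the new bond at O7? What charge sits on the nitrogen that gives up C5? Where does each step end?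

An energy needs its convention stated: what follows is electronic energy at B3LYP-D3/TZVP in the gas phase wherever nothing else is named, with each barrier counted from the reactant as the data set optimised it on its own. The energies are the RGD1 data set's own, at B3LYP-D3/TZVP; the set assigned each saddle point to its reaction with a trained classifier and reports no path followed from any of them at a DFT level; bond orders and charges are ours, at B3LYP-D3(BJ)/def2-SVP on the data set's geometries. With that said, the barriers can be set side by side: going from the hydrogen member to the methyl member lowers the barrier in electronic energy at B3LYP-D3/TZVP in the gas phase (above the reactant as the data set optimised it on its own) by 1.6 kcal/mol, from 65.2 kcal/mol to 63.6 kcal/mol.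

Now the two saddle points, one picture each. A word on terms comes next: by bond order is meant the Wiberg bond order in the IAO basis, by charge the IAO charge, at B3LYP-D3(BJ)/def2-SVP on the data set's geometries. The varied group stands on N1. The bond to ask about is C5-N1, held against its counterpart C5-O7. For the parent compound, at the transition state of the hydrogen member, C5-N1 is further along than C5-O7. With the other group on nitrogen, at the transition state of the methyl member, C5-N1 is further along than C5-O7. Where does each saddle point stand between its reactant and its product? The computed bond orders say that the transition state is central in both members.

Then the charges on the reacting atoms. N1 carries the varied group, and there the charge on N1 at the transition state of the methyl member, -0.45 e, is more positive than that at the transition state of the hydrogen member, -0.61 e. What of C5, of O7, and of how evenly the bonds change? In the calculation, the two members are about the same in the mean share of their change in bond order that the two forming and breaking bonds have made, the charge on C5, the charge on O7 and the synchronicity, all at the transition state.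

One question remains, the energy of the product against that of the reactant. Both products hold the same arrangement at the reacting atoms, with C5 on O7 and a double bond drawn from N1 to C8. On this point, the reaction energy in electronic energy at B3LYP-D3/TZVP in the gas phase (between the molecules of the two sides, each as the data set optimised it on its own) for the hydrogen member, 18.1 kcal/mol, and that for the methyl member, 17.1 kcal/mol, are about the same.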